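`F/[CH:3]=[CH:5]/[CH:1]=[CH2:7].O=C/[CH:4]=[CH:2]/Cl`

Same in both reactions: the diene `[CH2:7]=[CH:1]/[CH:5]=[CH:3]/F`, with fluorine on C3 and a methylene end at C7, and a partner alkene with a formyl group on C4. Two bonds form, C7-C2 and C3-C4, and a ring of six atoms closes. C5-C3 drops to a single bond, C1-C5 rises to a double bond, C7-C1 drops to a single bond and C2-C4 drops to a single bond.

What changes is one group on C2: chlorine in the chloro member, partner `O=C/[CH:4]=[CH:2]/Cl`, and a trifluoromethyl group in the trifluoromethyl member, partner `O=C/[CH:4]=[CH:2]/C(F)(F)F`. Note where that puts it: directly on a reacting atom, one that gains a bond in this step, and one bond away from C4, the carbon carrying the formyl group.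

Open questions for myself. How far apart do the two barriers come out? What happens at C2 in each member, and how does C7-C2 stand against C3-C4? Where does each step end?

Energy convention, for later reference: what follows is electronic energy at ωB97M-V/def2-TZVP on geometries from B3LYP-D3(BJ)/def2-SVP in the gas phase wherever nothing else is named, with each barrier counted from the separated molecules. In the calculation, going from the trifluoromethyl member to the chloro member raises the barrier in electronic energy above the separated molecules at ωB97M-V/def2-TZVP//B3LYP-D3(BJ)/def2-SVP in the gas phase by 4.3 kcal/mol, from 13.8 kcal/mol to 18.1 kcal/mol.

Now the two saddle points, taking the chloro member to begin with. Its transition state is exo, with the formyl group s-cis to the reacting double bond beside it and the reacting atoms in a ring of six. The trifluoromethyl transition state is exo and has its formyl group s-cis, again with a ring of six reacting atoms.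

Bond talk needs a convention too: the bond orders are of Wiberg's kind, in the IAO basis, at B3LYP-D3(BJ)/def2-SVP. The group sits on C2. The bond to look at next is C7-C2, then C3-C4. Which of the two has come further in the chloro member? At the transition state of the chloro member, C7-C2 is further along than C3-C4. And with the trifluoromethyl group on C2? At the transition state of the trifluoromethyl member, C7-C2 is further along than C3-C4.

Where on the path do the two saddle points sit? The transition state is early in both members. How much of each bond's change has happened, and how evenly do the two forming bonds move? The two members are about the same in the mean share of their change in bond order that the two forming bonds have made, the share of its change in bond order that C7-C2 has made, the share of its change in bond order that C3-C4 has made and the synchronicity, all at the transition state.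

Then where the step ends. Both products are six-membered rings with a double bond at C1-C5, fluorine on C3, the formyl group on C4, the varied group on C2 and a ring methylene at C7. Comparing the two ends of the reactions, the reaction energy in electronic energy between the separate, relaxed molecules of the two sides at ωB97M-V/def2-TZVP//B3LYP-D3(BJ)/def2-SVP in the gas phase for the chloro member, -46.5 kcal/mol, is higher than that for the trifluoromethyl member, -48.5 kcal/mol.

One more look at the two barriers, to read beside the gap noted above: the barrier in electronic energy above the separated molecules at B3LYP-D3(BJ)/def2-SVP in the gas phase for the trifluoromethyl member, 5.7 kcal/mol, is lower than that for the chloro member, 10.8 kcal/mol.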